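What sits at the reacting atoms of these two molecules, and which bonds are new in the product?

Start with the groups as drawn in the reaction: `O=c1o[cH:2][cH:7][cH:1][cH:5]1.COC(OC)[CH:3]=[CH2:9]>>COC(OC)[C@H:3]1[C@H:2]2OC(=O)[C@H:5]([CH:1]=[CH:7]2)[CH2:9]1`.

The step drawn here, read from left to right, is a Diels-Alder reaction of a 2-pyrone with an alkene.

The first molecule, `O=c1[cH:5][cH:1][cH:7][cH:2]o1`, is a six-membered ring that holds one ring oxygen and, bonded to that oxygen, a carbonyl carbon. C2 is the ring carbon on the other side of the ring oxygen, and it carries one hydrogen. C5 is bonded to the carbonyl carbon and also carries one hydrogen. C7 and C1 link C2 to C5, each with its own hydrogen.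

The second molecule, `[CH2:9]=[CH:3]C(OC)OC`, is an alkene. C9 is its methylene end, and C3 carries one hydrogen and a dimethoxymethyl group, a carbon with two methoxy groups on it.

The product side is the single bicyclic molecule `COC(OC)[C@@H:3]1[CH2:9][C@H:5]2[CH:1]=[CH:7][C@@H:2]1OC2=O`. Two bonds form: C5-C9 and C2-C3. C7-C2 drops to a single bond, C5-C1 drops to a single bond, and C9-C3 drops to a single bond. C1-C7 rises to a double bond. The new carbon ring runs through C2, C3, C9, C5, C1 and C7, and the ring oxygen and the carbonyl carbon form a bridge from C2 to C5.

Each reaction energy is taken between the separate, relaxed molecules of the two sides; one set of geometries, optimised at B3LYP-D3(BJ)/def2-SVP, serves both levels; electronic energies in the gas phase are used throughout.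

From B3LYP-D3(BJ)/def2-SVP to ωB97M-V/def2-TZVP this step's reaction energy goes from -31.0 kcal/mol to -34.7 kcal/mol; that is a shift of -3.7 kcal/mol.

For this class (317 counted steps), shifts run from -6.4 kcal/mol to -4.2 kcal/mol in eight cases of ten, with a median of -5.2 kcal/mol; this step is among those counted and lies over that span.

As to a further step of the class, take 5.2 kcal/mol off the value at B3LYP-D3(BJ)/def2-SVP, and the result estimates its reaction energy at ωB97M-V/def2-TZVP, with a margin of 1.2 kcal/mol, as far as that span reaches from the median; the margin tells how well the one level can stand in for the other in this class, not how accurate either is.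

Worked on this step, -31.0 kcal/mol less 5.2 kcal/mol makes -36.2 kcal/mol; the calculation at ωB97M-V/def2-TZVP has -34.7 kcal/mol; the difference, 1.5 kcal/mol, is outside the margin.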